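What sits at the reacting atoms? The reaction as drawn is `CC(C)(C(F)(F)F)[C:6]#[CH:7].C[B:4](Cl)[Cl:2]>>CC(C)(C(F)(F)F)/[C:6](=[CH:7]/[B:4](C)Cl)[Cl:2]`. C7 is the end of the alkyne and carries one hydrogen. C6 carries no hydrogen; its neighbour is a carbon that bears two methyl groups and a trifluoromethyl group. B4 carries a methyl group and two chlorines, and Cl2 is one of those chlorines. On the right-hand side, B4 stands on C7 and Cl2 stands on C6, while B4 keeps its methyl group and the other chlorine. What has to change? C7-B4 and C6-Cl2 are new bonds, B4-Cl2 is lost, and C7-C6, drawn triple on the left, is drawn double on the right.

As drawn, from left to right, this step is a haloboration of an alkyne, boron and the halogen adding to one side over four centres.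

The drawing says nothing about energy, and a careful reader has three things to ask. How high is the saddle point between these two sides? How far apart do the two sides lie? And how much does each answer depend on the level that supplies it? The saddle point and the minima on both sides were optimised at B3LYP-D3(BJ)/def2-SVP, and every other level in this text is a single point on those structures.

Unless the sentence names something else, read every energy as electronic energy at B3LYP-D3(BJ)/def2-SVP in the gas phase and every barrier as measured from the separated molecules. The calculation finds a barrier that comes to 12.2 kcal/mol above the separated molecules, in electronic energy at B3LYP-D3(BJ)/def2-SVP in the gas phase. Beside it stands a -19.0 kcal/mol reaction energy between the separate, relaxed molecules of the two sides, in electronic energy at B3LYP-D3(BJ)/def2-SVP in the gas phase.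

Is that barrier tied to the level that produced the structures? Take M06-2X/6-311+G(d,p) next. Its answer is a barrier that comes to 18.5 kcal/mol above the separated molecules, in electronic energy at M06-2X/6-311+G(d,p)//B3LYP-D3(BJ)/def2-SVP in the gas phase. For the two sides, it returns a -14.0 kcal/mol reaction energy between the separate, relaxed molecules of the two sides, in electronic energy at M06-2X/6-311+G(d,p)//B3LYP-D3(BJ)/def2-SVP in the gas phase. In electronic energy in the gas phase, the change from B3LYP-D3(BJ)/def2-SVP to M06-2X/6-311+G(d,p)//B3LYP-D3(BJ)/def2-SVP raises the barrier, counted from the separated molecules, by 6.3 kcal/mol.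

What happens when the functional stays and the basis set is exchanged? That question goes to M06-2X/def2-TZVP. The saddle point now comes out with a barrier that comes to 19.8 kcal/mol above the separated molecules, in electronic energy at M06-2X/def2-TZVP//B3LYP-D3(BJ)/def2-SVP in the gas phase. The two sides stand at a -13.4 kcal/mol reaction energy between the separate, relaxed molecules of the two sides, in electronic energy at M06-2X/def2-TZVP//B3LYP-D3(BJ)/def2-SVP in the gas phase. In electronic energy in the gas phase, the change from B3LYP-D3(BJ)/def2-SVP to M06-2X/def2-TZVP//B3LYP-D3(BJ)/def2-SVP raises the barrier, counted from the separated molecules, by 7.6 kcal/mol.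

Two levels remain, each with a functional of its own. What does ωB97X-D/def2-TZVP report? The computed result is a barrier that comes to 18.9 kcal/mol above the separated molecules, in electronic energy at ωB97X-D/def2-TZVP//B3LYP-D3(BJ)/def2-SVP in the gas phase. With it comes a -14.0 kcal/mol reaction energy between the separate, relaxed molecules of the two sides, in electronic energy at ωB97X-D/def2-TZVP//B3LYP-D3(BJ)/def2-SVP in the gas phase. In electronic energy in the gas phase, the change from B3LYP-D3(BJ)/def2-SVP to ωB97X-D/def2-TZVP//B3LYP-D3(BJ)/def2-SVP raises the barrier, counted from the separated molecules, by 6.7 kcal/mol.

And ωB97M-V/def2-TZVP? On those structures it yields a barrier that comes to 17.0 kcal/mol above the separated molecules, in electronic energy at ωB97M-V/def2-TZVP//B3LYP-D3(BJ)/def2-SVP in the gas phase. The two sides receive a -14.5 kcal/mol reaction energy between the separate, relaxed molecules of the two sides, in electronic energy at ωB97M-V/def2-TZVP//B3LYP-D3(BJ)/def2-SVP in the gas phase. In electronic energy in the gas phase, the change from B3LYP-D3(BJ)/def2-SVP to ωB97M-V/def2-TZVP//B3LYP-D3(BJ)/def2-SVP raises the barrier, counted from the separated molecules, by 4.8 kcal/mol.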